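What could the forecaster see, and what not? It saw the structures, the bonds that change, the level and the medium; the numbers of the calculation stayed hidden from it. The step as drawn runs `C[S@:8](=[O:9])[CH:5]1CC(C#N)(C#N)[CH2:3]1>>C[S:8][OH:9].N#CC1(C#N)C[CH:5]=[CH:3]1`. On the left the ring has four atoms. C5 carries the sulfur, which also bears a methyl group and O9. C3, the neighbour of C5, carries H3 and stands next to the ring carbon with the two cyano groups. On the right H3-O9 forms, H3-C3 and C5-S8 break, S8-O9 drops to a single bond, and C3-C5 rises to a double bond. The step drawn here, read from left to right, is a sulfoxide syn elimination.

What had to be judged from that drawing alone? The forecaster reasoned that a double bond inside the four-membered ring would push the product side up, and that the transition state would inherit part of that penalty. It argued that the inductive pull of the carbon with the two cyano groups would ease the hydrogen transfer slightly. The forecaster concluded that the barrier would stand above that of a simple dialkyl sulfoxide but not dramatically so, and it guessed a figure on those grounds. The forecaster pictured H3 roughly midway between C3 and O9, with H3-C3 stretched noticeably and H3-O9 already substantially formed. The forecaster judged bond making and bond breaking to be balanced, and it concluded that the transition state would be central.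

How high is the climb, and from where is it counted? Unless something else is named, barriers are counted from the minimum at the reactant end of the path and given in electronic energy, in the gas phase, at ωB97M-V/def2-TZVP//B3LYP-D3(BJ)/def2-SVP. Does the figure depend on the method? Five levels can be set side by side. The barrier in electronic energy above the minimum at the reactant end of the path in the gas phase, always with the saddle point and the minima on both sides as optimised at B3LYP-D3(BJ)/def2-SVP, comes to 26.6 kcal/mol at B3LYP-D3(BJ)/def2-SVP, 31.6 kcal/mol at M06-2X/6-311+G(d,p), 33.4 kcal/mol at M06-2X/6-31G(d), 33.5 kcal/mol at ωB97X-D/6-311+G(d,p) and 38.2 kcal/mol at ωB97M-V/def2-TZVP. The blind forecast of 32.0 kcal/mol for the barrier in electronic energy above the minimum at the reactant end of the path at ωB97M-V/def2-TZVP//B3LYP-D3(BJ)/def2-SVP in the gas phase proved 6.2 kcal/mol too low.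

What does the whole step cost between its two ends? The calculation has a reaction energy of 22.0 kcal/mol at ωB97M-V/def2-TZVP//B3LYP-D3(BJ)/def2-SVP in the gas phase, in electronic energy, between the minima at the two ends of the path. And what of a surrounding medium? Going from the gas phase to a conductor-like polarizable continuum model of acetonitrile at B3LYP-D3(BJ)/def2-SVP, in electronic energy, raises the barrier, counted from the reactant at its lowest located minimum, by 1.6 kcal/mol. Going from the gas phase to a conductor-like polarizable continuum model of toluene at B3LYP-D3(BJ)/def2-SVP, in electronic energy, moves the barrier, counted from the reactant at its lowest located minimum, by 0.9 kcal/mol: the two values count as about the same.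

Next, the geometry, one bond at a time. The bond to carbon that the hydrogen leaves starts with H3-C3 at 1.10 Å at the reactant end of the path and stands with H3-C3 at 1.42 Å at the transition state. The forecast of 1.40 Å for H3-C3 proved 0.02 Å too short, which counts as a hit. The oxygen side ends with H3-O9 at 0.97 Å at the product end of the path and meets the hydrogen with H3-O9 at 1.19 Å at the transition state. The forecast of 1.28 Å for H3-O9 proved 0.09 Å too long, which counts as a hit. What of the carbon-sulfur bond? The computed path takes it from C5-S8 at 1.85 Å at the reactant end of the path to C5-S8 at 2.33 Å at the transition state.

Lengths alone leave open how far each bond has travelled, and that question needs bond orders. Bond orders are Wiberg bond orders in the IAO basis and charges are IAO charges, at B3LYP-D3(BJ)/def2-SVP. Around the hydrogen the optimised structure carries an H3-C3 bond order of 0.39 at the transition state and an H3-O9 bond order of 0.49. Beside them stand a C5-S8 bond order of 0.45 and a C3-C5 bond order of 1.33.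

Does charge move as well? Sulfur passes from a charge of 1.05 e on S8 at the reactant end of the path to a charge of 0.67 e on S8 at the transition state. Oxygen passes from a charge of -0.87 e on O9 at the reactant end of the path to a charge of -0.67 e on O9 at the transition state.

How far has each change come, measured against its whole course? H3-C3 stands at 59% of its change in bond order, and H3-O9 stands at 58% of its change in bond order. At the transition state, H3-C3 and H3-O9 are about equally far along. C5-S8 stands at 48% of its change in bond order at the transition state. On average the three forming and breaking bonds stand at 55% of their change in bond order. The three changes carry a synchronicity of 0.94 at the transition state. Along the path the bonds change in one stage. The blind forecast that the transition state would be central holds: the transition state is central.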